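Notes to self, starting with the groups at the reacting atoms as drawn: in `[CH:6]#[N+:4][NH-:9]` the carbon end C6 carries one hydrogen and the nitrogen end N9 carries one hydrogen, and neither end has a larger group. In `CN(c1ccccc1)[C:7]#[N:3]` the cyano carbon C7 carries an amino nitrogen with a methyl and a phenyl group on it, while the cyano nitrogen N3 has no substituent. The whole reaction: `[CH:6]#[N+:4][NH-:9].CN(c1ccccc1)[C:7]#[N:3]>>CN(c1ccccc1)[c:7]1[nH:9][n:4][cH:6][n:3]1`.

The step drawn here, read from left to right, is a 1,3-dipolar cycloaddition of a nitrile imine to a cyano group.

The dipole is a chain of three atoms, C6, N4 and N9, with a formal positive charge on the central N4 and a formal negative charge on N9. C6 and N4 are joined by a triple bond, N4 and N9 by a single bond. The cyano group brings C7 and N3, also triple-bonded. Two bonds form: C6-N3 joins the carbon end of the dipole to the cyano nitrogen, and N9-C7 joins its nitrogen end to the cyano carbon. New in the product is a five-membered ring of C7, N9, N4, C6 and N3, with no formal charges, in which C7 bears the amino group and N9 and C6 each bear a hydrogen.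

Electronic energies in the gas phase, barriers from the separated molecules; both levels on geometries from B3LYP-D3(BJ)/def2-SVP. 12.1 kcal/mol at B3LYP/def2-SVP, 6.7 kcal/mol at B3LYP-D3(BJ)/def2-SVP: this step's barrier moves by -5.4 kcal/mol between the two. In its class 48 steps are computed alike, median move -5.9 kcal/mol; eight of ten moves range from -8.4 kcal/mol to -4.7 kcal/mol: this step lies inside that span. The class's median added to the barrier at B3LYP/def2-SVP estimates the barrier at B3LYP-D3(BJ)/def2-SVP for a next step computed alike, 2.5 kcal/mol being the allowance: the sum lay that near in eight of ten or more of the steps counted. Before anything is added, this step's two barriers stand 5.4 kcal/mol apart; the class's median added gives a sum of 6.2 kcal/mol, 0.5 kcal/mol away: within the allowance. This step is one of the 48 steps counted.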